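Drawn structures first: `[CH:4]#[C:9][C@]1([C@@H](CO)O[C@H]([C@@H]1O)n1cc(c([nH]c1=O)=O)C)O.c1c(ccc(F)c1)C[N:1]=[N+:8]=[N-:7]>>[C@H]1(O[C@H](CO)[C@]([c:9]2[n:7][n:8][n:1]([cH:4]2)Cc2ccc(cc2)F)([C@H]1O)O)n1c(=O)[nH]c(=O)c(C)c1`. On the left, the substrate carries a terminal alkyne, with C4 bearing its hydrogen and C9 bonded to a carbon of the sugar ring that also bears a hydroxyl group. In the fluorobenzyl azide, N1 is bonded to the methylene group, N8 is the middle nitrogen and N7 is the terminal one. On the right, C4-N1 and C9-N7 are new bonds. The product has a new five-membered ring.

Read left to right, the step is a cycloaddition of an azide to a terminal alkyne that gives the 1,4-triazole.

The forecaster saw the structures, the changing bonds, the method and the questions, but no number. The forecaster expected both new bonds to form in a single step, though unevenly. The forecaster mistook N7 for the more nucleophilic end of the azide, which is in fact the substituted nitrogen N1, and reasoned that N7 would meet no obstruction. It pictured N1 having to bend its benzyl group aside. The forecaster thought the carbon next to C9 would restrain C9-N7 a little, but it expected that bond to remain the shorter of the two.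

The forecaster judged the alkyne to be only weakly activated. It reasoned that the methylene group would insulate the azide from the fluorine. It expected the main cost to be bending both partners out of linearity. The forecaster argued that any contact between the partners lost at the transition state would add to the barrier, and it thought a hydroxyl contact might offset part of this.

Now the calculation. A neural network potential named OrbMol v2 produced both energies and geometries. The potential aims to copy ωB97M-V with def2-TZVPD. Geometries and energies both carry a correction from a small network trained on similar steps at the potential's target DFT level. Numbers mean gas-phase electronic energy, counted from the complex of the two partners.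

The step has a 25.8 kcal/mol barrier. The blind guess of 23.0 kcal/mol for the barrier proved 2.8 kcal/mol too low. For the step as drawn there is also a -69.3 kcal/mol reaction energy, between the two end minima. Only one starting conformer and arrangement of the partners was followed.

Now the bonds. The charges and the Wiberg bond orders come from GFN2-xTB. The two new bonds carry a bond order of 0.27 for C4-N1 in the transition structure and a bond order of 0.25 for C9-N7. The bonds inside the two partners stand at a bond order of 2.59 for C4-C9, a bond order of 1.47 for N1-N8 and a bond order of 2.10 for N8-N7.

For scale, the new bonds of the triazole ring show a C4-N1 distance of 1.35 Å in the path's last minimum and C9-N7 at 1.36 Å at the path's product end. Next comes C4-N1 at 2.10 Å at the saddle. The guess of 2.20 Å for C4-N1 ended up 0.10 Å too long. C4-N1 at the transition state, 2.10 Å, is shorter than C9-N7, 2.18 Å. The blind guess of 2.08 Å for C9-N7 in the transition state ended up 0.10 Å too short.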